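`C[C:2](=O)[O:9]/[CH:1]=[N:4]/C1OCCO1>>C[C:2](=O)[N:4](C1OCCO1)[CH:1]=[O:9]`

`CC(C)/[N:4]=[CH:1]/[O:9][C:2](C)=O>>CC(C)[N:4]([C:2](C)=O)[CH:1]=[O:9]`

As drawn, from left to right, either reaction is a Mumm rearrangement.

What stays the same in the 1,3-dioxolan-2-yl member and the isopropyl member is the working end of the molecule. An acetyl group, with C2 as its carbonyl carbon, hangs on O9; O9 is bonded to C1; C1 carries one hydrogen and a double bond to N4. Each reaction takes one molecule to an isomer of it, with nothing added or lost. The acetyl group ends up on nitrogen: N4-C2 forms and O9-C2 breaks. In the same step C1-O9 rises to a double bond and C1-N4 drops to a single bond. The one thing changed is the group on N4, so it sits directly on an atom that gains a bond to C2 and gives up its double bond to C1. In the 1,3-dioxolan-2-yl member that group is a saturated ring of five atoms, three carbons and two oxygens, joined through the carbon between the two oxygens. In the isopropyl member it is a carbon bearing one hydrogen and two methyl groups. The bonds inside each group stay as drawn. In each product N4 carries three groups and no hydrogen: the acetyl group, a formyl group made of C1 and O9, and the group that differs.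

The zero of both barriers is the reactant at its lowest located minimum; no structure is optimised anew for the other kind of energy: geometries and harmonic frequencies are those of B3LYP-D3(BJ)/def2-SVP; at 1.0 kcal/mol or less a gap counts as too close to call; the level and the medium stay the same throughout: B3LYP-D3(BJ)/def2-SVP, in the gas phase; 298.15 K and 1 atm, ideal gas, are the conditions of the free energies.

The 1,3-dioxolan-2-yl member's barrier stands at 22.6 kcal/mol and the isopropyl member's at 23.5 kcal/mol in electronic energy; with 0.9 kcal/mol between the two, the barriers are too close to call.

The 1,3-dioxolan-2-yl member comes to a barrier of 21.9 kcal/mol in free energy, the isopropyl member to one of 23.4 kcal/mol, a gap of 1.5 kcal/mol with the 1,3-dioxolan-2-yl member as the lower.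

With the change of the kind of energy the 1,3-dioxolan-2-yl member's barrier moves by -0.7 kcal/mol and the isopropyl member's by -0.1 kcal/mol: the gap (the isopropyl member's barrier less the 1,3-dioxolan-2-yl member's) goes from +0.9 kcal/mol to +1.5 kcal/mol and so moves by 0.6 kcal/mol.

Among 136 counted pairs that 109 reactions of the class form, by size, the median move is 0.2 kcal/mol for a barrier and 0.3 kcal/mol for a gap, and eight gaps of ten move by 0.6 kcal/mol or less; 70 of the pairs have a gap that is called in electronic energy: in free energy the order is kept in 66 of these, turned round in none and too close to call in 4; this pair is among those counted.

For a further pair of this class, the gap in free energy is estimated as the gap in electronic energy, plus or minus 0.6 kcal/mol in eight cases of ten; the barriers themselves move no further in this class: 0.2 kcal/mol in the median against 0.3 kcal/mol; how true the harmonic treatment is lies outside these numbers.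

For this pair the gap's move is 0.6 kcal/mol: within the 0.6 kcal/mol that covers eight cases of ten; and an order that cannot be called in electronic energy is called in free energy: the lower barrier is the 1,3-dioxolan-2-yl member's.

How often such an estimate holds was counted on some computed cases of the class; for further cases it may hold less often.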